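A: Take the reaction as drawn: `COC(=O)C[N+:4]([CH-:5][C:7](C)=[CH2:2])=[CH2:9]>>COC(=O)C[N:4]1[CH:5]=[C:7](C)[CH2:2][CH2:9]1`. N4 carries the positive charge and has three carbon neighbours: the methylene end C9, the carbanion carbon C5, and a methylene that bears the ester group. C5 carries the negative charge and one hydrogen, and it is joined to C7. C7 bears a methyl group and is double-bonded to the terminal methylene C2.

B: What must change between the two sides?

A: C9 and C2 are the two ends of the chain C9, N4, C5, C7, C2. C9-C2 forms. N4-C9 drops to a single bond, C7-C2 drops to a single bond, and C5-C7 rises to a double bond. The product carries no formal charges. It is a five-membered ring with one nitrogen.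

A: As drawn, from left to right, this step is a 1,5-electrocyclisation of a C-vinyl azomethine ylide.

B: Then the questions. How high is the saddle point on this path? And when somebody quotes "the barrier", which number is meant, and from which zero?

A: Start with the convention: unless something else is named, barriers are counted from the reactant at its lowest located minimum and given in electronic energy, in the gas phase, at ωB97M-V/def2-TZVP//B3LYP-D3(BJ)/def2-SVP. The calculation finds a barrier that comes to 9.5 kcal/mol in electronic energy above the reactant at its lowest located minimum at ωB97M-V/def2-TZVP//B3LYP-D3(BJ)/def2-SVP in the gas phase.

B: That is the bare electronic energy. What comes with zero-point energy included?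

A: Then we have a barrier that comes to 9.2 kcal/mol in electronic energy with zero-point energy above the reactant at its lowest located minimum at ωB97M-V/def2-TZVP//B3LYP-D3(BJ)/def2-SVP in the gas phase.

B: And the enthalpy of activation?

A: The enthalpy of activation is the difference in enthalpy between the saddle point and the reactant at a given temperature. Here the step shows a barrier that comes to 8.7 kcal/mol in enthalpy above the reactant at its lowest located minimum at ωB97M-V/def2-TZVP//B3LYP-D3(BJ)/def2-SVP in the gas phase.

B: Free energy next?

A: Free energy brings a barrier that comes to 9.9 kcal/mol in free energy (harmonic, 1 atm) above the reactant at its lowest located minimum at ωB97M-V/def2-TZVP//B3LYP-D3(BJ)/def2-SVP in the gas phase.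

B: What does a separate treatment of the low modes do?

A: That treatment leaves us with a barrier that comes to 9.8 kcal/mol in free energy (low modes after Grimme, 1 atm) above the reactant at its lowest located minimum at ωB97M-V/def2-TZVP//B3LYP-D3(BJ)/def2-SVP in the gas phase.

B: And the standard state?

A: Changing it gives a barrier that comes to 9.9 kcal/mol in free energy (harmonic, 1 M) above the reactant at its lowest located minimum at ωB97M-V/def2-TZVP//B3LYP-D3(BJ)/def2-SVP in the gas phase. With the low modes treated apart, the same change gives a barrier that comes to 9.8 kcal/mol in free energy (low modes after Grimme, 1 M) above the reactant at its lowest located minimum at ωB97M-V/def2-TZVP//B3LYP-D3(BJ)/def2-SVP in the gas phase.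

B: How far does the free-energy correction alone move the barrier?

A: Going from electronic energy to free energy (harmonic, 1 atm) at B3LYP-D3(BJ)/def2-SVP in the gas phase moves the barrier, counted from the reactant at its lowest located minimum, by 0.4 kcal/mol: the two values count as about the same.

B: And the enthalpy correction?

A: Going from electronic energy to enthalpy at B3LYP-D3(BJ)/def2-SVP in the gas phase moves the barrier, counted from the reactant at its lowest located minimum, by 0.8 kcal/mol: the two values count as about the same.

B: This is one molecule on its own. From where else can the count start?

A: The end of the path is a starting point of its own, and it carries a barrier that comes to 9.5 kcal/mol in electronic energy above the minimum at the reactant end of the path at ωB97M-V/def2-TZVP//B3LYP-D3(BJ)/def2-SVP in the gas phase.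

B: Where does the step lead?

A: The step has a -46.8 kcal/mol reaction energy in electronic energy between the minima at the two ends of the path at ωB97M-V/def2-TZVP//B3LYP-D3(BJ)/def2-SVP in the gas phase.

B: The step shows a -41.0 kcal/mol reaction energy in electronic energy between the minima at the two ends of the path at B3LYP-D3(BJ)/def2-SVP in the gas phase.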